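`FC(F)(F)c1ccc([N:9]=[N+:4]=[N-:7])cc1.CC(=O)O[CH:8]=[CH2:6]`

Which bonds have to be made and broken, N9-C8 and N7-C6 among them, can be read off the reaction as drawn: `FC(F)(F)c1ccc([N:9]=[N+:4]=[N-:7])cc1.CC(=O)O[CH:8]=[CH2:6]>>CC(=O)O[C@H:8]1[N:9](c2ccc(C(F)(F)F)cc2)[N:4]=[N:7][CH2:6]1`.

As drawn, from left to right, this step is a 1,3-dipolar cycloaddition of an azide to an alkene.

What are the two molecules? One is an aryl azide: a benzene ring carries the azide chain at one carbon and a trifluoromethyl group at the carbon para to it. In the chain, N9 is the nitrogen bonded to the ring, N4 is the central nitrogen with a formal positive charge, and N7 is the terminal nitrogen with a formal negative charge. The other is vinyl acetate: C8 and C6 are joined by a double bond, C8 bears one hydrogen and the single-bonded oxygen of the acetate group, and C6 is a methylene end with two hydrogens.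

Which atom meets which? N9 bonds to C8, the alkene carbon that bears the oxygen, and N7 bonds to C6, the methylene end. N9-C8 and N7-C6 are the two new bonds, both made in the same step.

What becomes of the bonds already there? C8-C6 drops to a single bond. N9-N4 drops to a single bond. Between N4 and N7 a double bond is drawn on both sides of the arrow. Every pair of atoms joined on the left is still joined on the right, and no fragment leaves.

What is new in the product? It has a new five-membered ring of three nitrogens and two carbons. N9 bears the aryl ring, C6 is a ring methylene bonded to N7, and C8 bears its hydrogen, the acetate oxygen, N9 and C6, and is drawn as a stereocentre. The two formal charges of the azide are gone.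

On geometries from B3LYP-D3(BJ)/def2-SVP throughout: electronic energies in the gas phase, with barriers from the separated molecules.

The barrier of this step: 20.3 kcal/mol at B3LYP/def2-SVP; 9.9 kcal/mol at B3LYP-D3(BJ)/def2-SVP; the move, -10.4 kcal/mol.

In its class, 443 steps computed alike, the same change comes to -7.8 kcal/mol in the median and to between -9.4 kcal/mol and -6.3 kcal/mol in eight of ten: this step lies under the lower end of that span.

A next step of this class computed alike: its barrier at B3LYP/def2-SVP plus the class's median, give or take 1.6 kcal/mol, is what to expect at B3LYP-D3(BJ)/def2-SVP: it held in eight of ten or more of these steps.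

For this step the sum did not come within the allowance: 12.5 kcal/mol, 2.6 kcal/mol from its barrier at B3LYP-D3(BJ)/def2-SVP.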